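A: When somebody quotes "the barrier" of this step, which number do they mean?

B: Let us start with the structures, because everything else hangs on them. The step as drawn is `CC[C:9](=[O:8])[CH-:7][N+:6]#[C:2]C(C)(C)C>>CC[c:9]1[o:8][c:2](C(C)(C)C)[n:6][cH:7]1`. On the left, C2 carries a tert-butyl group and is triply bonded to N6, which bears the formal positive charge. N6 is joined to C7, a carbon with one hydrogen and the formal negative charge. C7 is joined to the carbonyl carbon C9, which carries an ethyl group and a double bond to O8. On the right, the tert-butyl group stays on C2 and the ethyl group stays on C9, with O8 between them. The bond that forms is C2-O8. The product is drawn with a five-membered ring. The step drawn here, read from left to right, is a ring closure of a C-acyl nitrile ylide to an oxazole.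

Your question now splits into several. How high is the saddle point of this step? What happens to that figure as we change the kind of energy? From where is it counted? The saddle point stays the same throughout; only the quantity we read at it changes.

Unless something else is named, barriers are counted from the reactant at its lowest located minimum and given in electronic energy, in the gas phase, at ωB97M-V/def2-TZVP//B3LYP-D3(BJ)/def2-SVP. On that footing, the step has a barrier of 0.6 kcal/mol in electronic energy above the reactant at its lowest located minimum at ωB97M-V/def2-TZVP//B3LYP-D3(BJ)/def2-SVP in the gas phase.

Now we take the kinds of energy one at a time. Zero-point energy brings a barrier of 0.7 kcal/mol in electronic energy with zero-point energy above the reactant at its lowest located minimum at ωB97M-V/def2-TZVP//B3LYP-D3(BJ)/def2-SVP in the gas phase. At B3LYP-D3(BJ)/def2-SVP in the gas phase, electronic energy with zero-point energy in place of electronic energy moves the barrier, counted from the reactant at its lowest located minimum, by 0.1 kcal/mol: the two values count as about the same. Enthalpy comes next, with a barrier of 0.1 kcal/mol in enthalpy above the reactant at its lowest located minimum at ωB97M-V/def2-TZVP//B3LYP-D3(BJ)/def2-SVP in the gas phase. At B3LYP-D3(BJ)/def2-SVP in the gas phase, enthalpy in place of electronic energy moves the barrier, counted from the reactant at its lowest located minimum, by 0.5 kcal/mol: the two values count as about the same. Then comes free energy, where the step has a barrier of 1.8 kcal/mol in free energy (harmonic, 1 atm) above the reactant at its lowest located minimum at ωB97M-V/def2-TZVP//B3LYP-D3(BJ)/def2-SVP in the gas phase. At B3LYP-D3(BJ)/def2-SVP in the gas phase, free energy (harmonic, 1 atm) in place of electronic energy raises the barrier, counted from the reactant at its lowest located minimum, by 1.2 kcal/mol. The treatment of the low modes is the next choice, and it brings a barrier of 1.4 kcal/mol in free energy (low modes after Grimme, 1 atm) above the reactant at its lowest located minimum at ωB97M-V/def2-TZVP//B3LYP-D3(BJ)/def2-SVP in the gas phase.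

One choice remains for a free energy. Its standard state is the reference concentration at which each dissolved species is taken to be present. With harmonic modes, this choice brings a barrier of 1.8 kcal/mol in free energy (harmonic, 1 M) above the reactant at its lowest located minimum at ωB97M-V/def2-TZVP//B3LYP-D3(BJ)/def2-SVP in the gas phase. With the Grimme treatment, the step has a barrier of 1.4 kcal/mol in free energy (low modes after Grimme, 1 M) above the reactant at its lowest located minimum at ωB97M-V/def2-TZVP//B3LYP-D3(BJ)/def2-SVP in the gas phase.

That leaves the starting point of the count. The left side of the drawing holds one molecule. The path has its own end as a second starting point, and from it the step has a barrier of 0.6 kcal/mol in electronic energy above the minimum at the reactant end of the path at ωB97M-V/def2-TZVP//B3LYP-D3(BJ)/def2-SVP in the gas phase.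

Where does the step lead? The path ends with a -39.3 kcal/mol reaction energy in electronic energy between the minima at the two ends of the path at B3LYP-D3(BJ)/def2-SVP in the gas phase. The step closes with a -47.7 kcal/mol reaction energy in electronic energy between the minima at the two ends of the path at ωB97M-V/def2-TZVP//B3LYP-D3(BJ)/def2-SVP in the gas phase.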